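`C/[N+:1]([CH2-:7])=[CH:2]/[C:5](C)=[O:9].CO[C:3]#[CH:4]>>CO[C:3]1=[CH:4][C@H:2]([C:5](C)=[O:9])[N:1](C)[CH2:7]1`

`C/[N+:1]([CH2-:7])=[CH:2]/[C:5](C)=O.COB(OC)[C:3]#[CH:4]>>COB(OC)[C:3]1=[CH:4][C@@H:2]([C:5](C)=O)[N:1](C)[CH2:7]1`

The two reactions shown share their class: either one, taken from left to right as drawn, is a 1,3-dipolar cycloaddition of an azomethine ylide to an alkyne.

One group separates the two structures: the methoxy member carries a methoxy group on C3, and the dimethoxyboryl member carries a dimethoxyboryl group on that atom. On the left-hand side of each reaction stand two molecules: the azomethine ylide, identical in both members, with a formal positive charge on N1 and a formal negative charge on C7, and the alkyne, whose triple bond joins C3 to the terminal carbon C4. On the right-hand side stands one molecule, with a five-membered ring of N1, C2, C4, C3 and C7. In both members two bonds form, C2-C4 and C7-C3, and no atom loses a neighbour. The C4-C3 triple bond drops to a double bond, the carbon-nitrogen double bond of the ylide drops to a single bond, and the two formal charges are gone. On the left-hand side C3 is the internal carbon of the alkyne; on the right-hand side it is the ring carbon bonded to C7 and double-bonded to C4. The changed group therefore stands directly on an atom whose bonds change, on both sides of both reactions, attached through oxygen in the methoxy member and through boron in the dimethoxyboryl member.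

A difference of 1.0 kcal/mol or less is too close to call; above that, the lower reaction energy is the more negative or less positive one; structures are not part of the comparison: reactants and products are those optimised at B3LYP-D3(BJ)/def2-SVP for both levels; neither the kind of energy nor the medium changes: each number is an electronic reaction energy in the gas phase; one definition serves both members: right-hand side less left-hand side, taken between the separate, relaxed molecules of the two sides. At B3LYP/def2-SVP, -71.9 kcal/mol is computed as the reaction energy of the methoxy member, -55.5 kcal/mol as that of the dimethoxyboryl member; the difference comes to 16.4 kcal/mol, and the lower value belongs to the methoxy member. The methoxy member's reaction energy at B3LYP-D3(BJ)/def2-SVP amounts to -78.8 kcal/mol, the dimethoxyboryl member's to -63.4 kcal/mol; the difference comes to 15.4 kcal/mol, and the lower value belongs to the methoxy member. The difference, the dimethoxyboryl member's reaction energy less the methoxy member's, is what a formal exchange would cost or give: the dimethoxyboryl member's reaction forwards together with the methoxy member's backwards. Between B3LYP/def2-SVP and B3LYP-D3(BJ)/def2-SVP the shifts in reaction energy are -6.9 kcal/mol for the methoxy member, -7.9 kcal/mol for the dimethoxyboryl member; the difference was +16.4 kcal/mol and becomes +15.4 kcal/mol: a change of 1.0 kcal/mol. Within the class (545 counted pairs from 374 reactions), 0.6 kcal/mol is the median size of a difference's change, 7.2 kcal/mol that of a reaction energy's shift; in eight pairs out of ten the change is 1.1 kcal/mol or less; for the 483 pairs that can be ranked at B3LYP/def2-SVP, the ranking at B3LYP-D3(BJ)/def2-SVP is the same in 462, reversed in none and too close to call in 21; that count includes this pair. In the case of one more pair from this class, take the difference at B3LYP-D3(BJ)/def2-SVP to be its value at B3LYP/def2-SVP: within 1.1 kcal/mol of that value eight times out of ten; of the 483 ranked pairs the ranking survives in 462; single reaction energies are shifted at least twice as much, 7.2 kcal/mol against 0.6 kcal/mol in the median; agreement between the two settings is counted; the accuracy of either level is a separate matter. For this pair the rule is off by 1.0 kcal/mol, a miss within the 1.1 kcal/mol that covers eight pairs in ten; the methoxy member stays the lower member, at B3LYP/def2-SVP and at B3LYP-D3(BJ)/def2-SVP.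

How often such an estimate holds was counted on some computed cases of the class; for further cases it may hold less often.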